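`c1ccc(O/[CH:2]=[CH:5]/[O:6][CH2:9][C:7]#[CH:3])cc1>>c1ccc(O[C@@H:2]([CH:3]=[C:7]=[CH2:9])[CH:5]=[O:6])cc1`

`Cl/[CH:2]=[CH:5]/[O:6][CH2:9][C:7]#[CH:3]>>Cl[C@H:2]([CH:3]=[C:7]=[CH2:9])[CH:5]=[O:6]`

Read from left to right, both reactions drawn here are of one class: each is a propargyl Claisen-type [3,3]-sigmatropic rearrangement to an allene.

Both the phenoxy member and the chloro member share one reacting skeleton. An alkene, C2 and C5, carries O6 on C5, and from O6 a propargyl chain runs through C9 and C7 to C3, with a terminal alkyne between C7 and C3. In both reactions the new bond C2-C3 forms and O6-C9 breaks. The six atoms C2, C5, O6, C9, C7 and C3 make up the ring of reacting atoms at the transition state. C2-C5 drops to a single bond. C5-O6 rises to a double bond, and so does C9-C7. C7-C3 is drawn triple in the reactant and double in the product.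

The one group that changes sits on C2: a benzene ring linked through oxygen in the phenoxy member, a chlorine atom in the chloro member. C2 gains a bond in the reaction, so the group stands directly on a reacting atom. Each product is an aldehyde, with C5 as its carbonyl carbon. C5 is attached to C2, which now bears a hydrogen, the varied group and the allene C3, C7 and C9, with C9 as the methylene end.

Either member's barrier starts from the reactant at its lowest located minimum; both kinds of energy are asked on one set of geometries, optimised at B3LYP-D3(BJ)/def2-SVP, with the harmonic frequencies from there; the level and the medium stay the same throughout: B3LYP-D3(BJ)/def2-SVP, in the gas phase; gaps of 1.0 kcal/mol or less are left uncalled; a free energy here means 298.15 K and an ideal gas at 1 atm for every molecule.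

In electronic energy the calculation gives 24.0 kcal/mol for the phenoxy member and 25.6 kcal/mol for the chloro member: the two lie 1.6 kcal/mol apart, and the phenoxy member has the lower barrier.

The barriers in free energy are 23.1 kcal/mol for the phenoxy member and 24.3 kcal/mol for the chloro member; the gap is 1.2 kcal/mol, and the lower barrier is the phenoxy member's.

Between electronic energy and free energy the two barriers move by -0.9 kcal/mol (the phenoxy member) and -1.3 kcal/mol (the chloro member); taken as the chloro member's barrier less the phenoxy member's, the gap is +1.6 kcal/mol in electronic energy and +1.2 kcal/mol in free energy, a move of 0.4 kcal/mol.

With 79 pairs of 54 reactions of this class counted, a single barrier moves by a median of 1.0 kcal/mol, the gap of a pair by a median of 0.5 kcal/mol, signs left aside; eight of ten gaps keep within 1.0 kcal/mol; among the 64 pairs with a called gap in electronic energy the order is the same in free energy for 62, the other way round for none and too close to call for 2; the count holds this pair too.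

When a further pair of the class is taken up, the gap in free energy is estimated as the gap in electronic energy, plus or minus 1.0 kcal/mol in eight cases of ten; against a gap's 0.5 kcal/mol, a barrier's own median move is 1.0 kcal/mol: twice as much or more; what is counted is how the change of the kind of energy carries through a pair, not the error of the harmonic treatment.

With 0.4 kcal/mol, the move of this pair's gap lies within the 1.0 kcal/mol that eight of ten keep; the order of the two holds, with the phenoxy member the lower in electronic energy as in free energy.

How often such an estimate holds was counted on some computed cases of the class; for further cases it may hold less often.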